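We put the step on the board, `F[C:1]([CH:7]=[CH2:3])=[CH2:4].N#Cc1cccc([CH:5]=[O:2])c1>>N#Cc1cccc([C@H:5]2[CH2:4][C:1](F)=[CH:7][CH2:3][O:2]2)c1`, and we look at what sits around the reacting atoms. The fluorine sits on C1, and C1 carries the methylene end C4 and also C7, which is bonded to the other methylene end, C3. On the other partner, the aldehyde carbon C5 is bonded to a benzene ring, with a cyano group meta to it on that ring, and O2 is the aldehyde oxygen. Two bonds must form, C4-C5 and C3-O2, and they close a six-membered ring with the fluorine still on C1. In the drawing, C1-C7 rises to a double bond, while C4-C1, C7-C3 and C5-O2 each drop to a single bond.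

The step drawn here, read from left to right, is a hetero-Diels-Alder reaction of a diene with a heterodienophile.

How high should the climb be? The forecaster reasoned that the cyano group should trim the barrier, but only modestly. The forecaster judged that carbonyl groups would be poor partners without Lewis acid help. The forecaster argued that the aldehyde would have to give up its conjugation with the ring, which should push the barrier up. And how far down should the step run? The forecaster reasoned that trading two pi bonds for two sigma bonds should be favourable. It thought the strong carbonyl pi bond and the lost conjugation would make the gain less than in an all-carbon cycloaddition.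

Now we fix our convention: the level is ωB97M-V/def2-TZVP//B3LYP-D3(BJ)/def2-SVP in the gas phase, the energies are given in electronic energy and a barrier is counted from the separated molecules, unless something else is named. For the endo saddle point, with six reacting atoms in its ring, the calculation gives a barrier that comes to 22.8 kcal/mol above the separated molecules, in electronic energy at ωB97M-V/def2-TZVP//B3LYP-D3(BJ)/def2-SVP in the gas phase. For the climb itself, the blind forecast of 26.0 kcal/mol for the barrier in electronic energy above the separated molecules at ωB97M-V/def2-TZVP//B3LYP-D3(BJ)/def2-SVP in the gas phase was 3.2 kcal/mol too high.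

Our next entry on the board is a barrier that comes to 24.6 kcal/mol above the separated molecules, in electronic energy with zero-point energy at ωB97M-V/def2-TZVP//B3LYP-D3(BJ)/def2-SVP in the gas phase. Beside it we write a barrier that comes to 23.7 kcal/mol above the separated molecules, in enthalpy at ωB97M-V/def2-TZVP//B3LYP-D3(BJ)/def2-SVP in the gas phase. The entry after that is a barrier that comes to 37.8 kcal/mol above the separated molecules, in free energy (harmonic, 1 atm) at ωB97M-V/def2-TZVP//B3LYP-D3(BJ)/def2-SVP in the gas phase. Grimme's treatment gives each vibration an entropy between that of a harmonic oscillator and that of a free rotor, closer to the rotor the softer the vibration, and it leaves zero-point energy and enthalpy harmonic. That treatment brings us to a barrier that comes to 38.8 kcal/mol above the separated molecules, in free energy (low modes after Grimme, 1 atm) at ωB97M-V/def2-TZVP//B3LYP-D3(BJ)/def2-SVP in the gas phase. The standard state is our last dial, and on the harmonic side it brings a barrier that comes to 35.9 kcal/mol above the separated molecules, in free energy (harmonic, 1 M) at ωB97M-V/def2-TZVP//B3LYP-D3(BJ)/def2-SVP in the gas phase. On the side of the low modes, the same dial brings a barrier that comes to 36.9 kcal/mol above the separated molecules, in free energy (low modes after Grimme, 1 M) at ωB97M-V/def2-TZVP//B3LYP-D3(BJ)/def2-SVP in the gas phase.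

Now we hold the geometries still and change the method, and the barrier in electronic energy above the separated molecules in the gas phase, always with the saddle point and the minima on both sides as optimised at B3LYP-D3(BJ)/def2-SVP, comes to 18.0 kcal/mol at B3LYP-D3(BJ)/def2-SVP, 19.7 kcal/mol at M06-2X/6-31G(d), 18.1 kcal/mol at PBE0-D3(BJ)/def2-TZVP, 23.0 kcal/mol at ωB97X-D/6-311+G(d,p) and 22.8 kcal/mol at ωB97M-V/def2-TZVP. Taking them one at a time, set against B3LYP-D3(BJ)/def2-SVP, M06-2X/6-31G(d)//B3LYP-D3(BJ)/def2-SVP raises the barrier, counted from the separated molecules, by 1.7 kcal/mol; both barriers are in electronic energy in the gas phase. Next, set against B3LYP-D3(BJ)/def2-SVP, PBE0-D3(BJ)/def2-TZVP//B3LYP-D3(BJ)/def2-SVP moves the barrier, counted from the separated molecules, by 0.1 kcal/mol: the two values count as about the same; both barriers are in electronic energy in the gas phase. Then, set against B3LYP-D3(BJ)/def2-SVP, ωB97X-D/6-311+G(d,p)//B3LYP-D3(BJ)/def2-SVP raises the barrier, counted from the separated molecules, by 5.0 kcal/mol; both barriers are in electronic energy in the gas phase.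

Where does the step lead? The path ends at a reaction energy of -20.8 kcal/mol between the minima at the two ends of the path, in electronic energy at ωB97M-V/def2-TZVP//B3LYP-D3(BJ)/def2-SVP in the gas phase. The board also takes a reaction energy of -17.6 kcal/mol between the minima at the two ends of the path, in electronic energy at B3LYP-D3(BJ)/def2-SVP in the gas phase. Our third entry is a reaction energy of -25.1 kcal/mol between the separate, relaxed molecules of the two sides, in electronic energy at ωB97M-V/def2-TZVP//B3LYP-D3(BJ)/def2-SVP in the gas phase. The blind forecast of -19.0 kcal/mol for the reaction energy in electronic energy between the separate, relaxed molecules of the two sides at ωB97M-V/def2-TZVP//B3LYP-D3(BJ)/def2-SVP in the gas phase was 6.1 kcal/mol too high.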